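Which atoms and bonds change in this step, and what does the calculation give for its barrier? The groups on and next to the reacting atoms can be read off the labelled reaction `C[C:4]([CH3:1])=[C:3](C)[CH-:2][N+:6]#[C:7]C#N>>C[C:4](=[CH2:1])/[C:3](C)=[CH:2]\[N:6]=[CH:7]\C#N`. As drawn, from left to right, this step is a [1,6] shift of hydrogen from a methyl group, cis to the dipole on the far carbon of the vinyl group, to the nitrile carbon of a C-vinyl nitrile ylide, giving a 2-azatriene. In the reactant, C1 is a methyl carbon that bears H1 and is bonded to C4. C4 carries a second methyl group and is double-bonded to C3, which carries a third methyl group and is bonded to C2. C2 bears one hydrogen and the formal negative charge. It is bonded to N6, which bears the formal positive charge and is triple-bonded to C7. C7 carries the cyano group. H1 passes from C1 to C7: the H1-C1 bond breaks and the H1-C7 bond forms. C1-C4 rises to a double bond, C3-C2 rises to a double bond, C4-C3 drops to a single bond, and N6-C7 drops to a double bond. Neutral as drawn, the product has a methylene end at C1 and bears the former H1 on C7 beside the cyano group. As its zero a barrier has the reactant at its lowest located minimum; the geometries are those optimised in the gas phase, and a solvent model enters by single-point energies on them; barriers are told in electronic energy, at B3LYP-D3(BJ)/def2-SVP. For this step a barrier of 15.4 kcal/mol in a conductor-like polarizable continuum model of acetonitrile stands beside one of 15.9 kcal/mol in the SMD (solvation model based on density) continuum model of acetonitrile, and the shift is +0.5 kcal/mol. Among the steps counted for the class, 166 in all, the barrier shifts by a median of +0.6 kcal/mol, in eight of ten steps by +0.5 kcal/mol to +0.8 kcal/mol; this step, itself counted, lies at the lower edge of that span. With a further step of the class in view, its barrier in the conductor-like model of acetonitrile plus 0.6 kcal/mol stands for the one in the SMD model of acetonitrile, plus or minus 0.2 kcal/mol, the farthest that the span runs from its median; such a margin leaves each model's own error aside. Taking this step as the case, 15.4 kcal/mol plus 0.6 kcal/mol is 16.0 kcal/mol; in the SMD model of acetonitrile the calculation finds 15.9 kcal/mol, and that leaves 0.1 kcal/mol, inside the margin; the barrier in the conductor-like model of acetonitrile, left as it is, lies 0.5 kcal/mol from the value computed in the SMD model of acetonitrile.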